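`CCCCC[S:4]C.FC(F)(F)[C:9](=[O:6])[O:2][OH:1]`

The sulfur atom S4 carries a methyl group and a pentyl chain. In the second reactant, C9 is bonded to a trifluoromethyl group, to the doubly bonded O6 and to O2; O2 is joined to O1, and O1 carries H1. The reaction as drawn: `CCCCC[S:4]C.FC(F)(F)[C:9](=[O:6])[O:2][OH:1]>>CCCCC[S@@:4](C)=[O:1].FC(F)(F)[C:9]([OH:6])=[O:2]`. The two sides show which bonds are at stake: S4-O1 forms, H1-O6 forms, O1-H1 breaks and O1-O2 breaks.

As drawn, from left to right, this step is an oxidation of a sulfide or thiophene at sulfur by a peracid.

The barrier is computed for the neutral sulfide and the neutral peracid in the gas phase, so it gives no rate, and this step alone does not show how a sulfide compares with its sulfoxide.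

What should happen? The forecaster reasoned that S4 would attack O1 as a soft nucleophile. It expected the trifluoromethyl group to make O1 very electrophilic and the carboxylate an excellent leaving group. The forecaster reasoned that both features should lower the barrier above the complex. A strong sulfur-oxygen bond replacing a weak oxygen-oxygen bond should make the step strongly exothermic. An exothermic step between two activated partners should have an early transition state. The forecaster expected H1 to stay on O1 through the saddle point. It reasoned that H1 would cross to O6 only afterward. S4-O1 and O1-O2 should change first, and the proton transfer should complete in a later phase. So the path should run in two stages through one transition state.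

Now the path, from the reactant end. Here the level is B3LYP-D3(BJ)/def2-SVP in the gas phase, energies are told in electronic energy and a barrier is measured from the complex of the two partners, save where something else is named. Bond orders are Wiberg bond orders in the IAO basis.

Watch O1, the atom shared by S4-O1, O1-H1 and O1-O2. Once 1% of the stretch of the path in which the bonds change lies behind, the electronic energy at B3LYP-D3(BJ)/def2-SVP in the gas phase has come to 5.2 kcal/mol above the complex of the two partners; S4-O1 measures 2.52 Å (bond order 0.15), H1-O6 measures 1.91 Å (0.06), O1-H1 measures 0.99 Å (0.78), O1-O2 measures 1.54 Å (0.82).

Where does the transition state lie? The transition state lies at 15% of the stretch of the path in which the bonds change. The blind forecast that the transition state would be early holds: judged by how far the bond changes have come at the transition state, 14% on average (under 40% early, over 60% late), the transition state is early; the per cent of the stretch says where it lies on the way, which is another measure.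

How do O1-O2 and H1-O6 stand at that saddle point? At the transition state, O1-O2 is further along than H1-O6.

How high is the saddle point? The calculation gives a barrier of 12.5 kcal/mol above the complex of the two partners, in electronic energy at ωB97M-V/def2-TZVP//B3LYP-D3(BJ)/def2-SVP in the gas phase. On the path itself there stands a barrier of 6.2 kcal/mol above the complex of the two partners, in electronic energy at B3LYP-D3(BJ)/def2-SVP in the gas phase. The blind forecast of 11.0 kcal/mol for the barrier in electronic energy above the complex of the two partners at B3LYP-D3(BJ)/def2-SVP in the gas phase proved 4.8 kcal/mol too high.

Now S4-O1 and O1-O2 again, on the far side of the saddle point. Once 24% of the stretch of the path in which the bonds change lies behind, the electronic energy at B3LYP-D3(BJ)/def2-SVP in the gas phase has come to 5.8 kcal/mol above the complex of the two partners; S4-O1 measures 2.25 Å (bond order 0.40), H1-O6 measures 1.85 Å (0.08), O1-H1 measures 0.99 Å (0.77), O1-O2 measures 1.77 Å (0.54).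

The point at 24% of that stretch is not the path's end: its energy stands 56.6 kcal/mol above the minimum at the product end of the path. The step has a -50.8 kcal/mol reaction energy between the minima at the two ends of the path, in electronic energy at B3LYP-D3(BJ)/def2-SVP in the gas phase.

Do the bonds change together or one after the other? The blind forecast that the path would run in two stages does not hold: the path has a single stage.

Next, S4-O1 against O1-H1. The forecast that S4-O1 would change before O1-H1 along the path holds: along the path S4-O1 changes before O1-H1. In figures, S4-O1 reaches half of its change at 38% of the stretch of the path in which the bonds change, and O1-H1 reaches half of its change at 93% of that stretch.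

And the two bonds at H1? Along the path H1-O6 and O1-H1 change together. The def2-SVP basis is too small for the bonds of oxidised sulfur. For steps of this kind the more reliable ωB97M-V/def2-TZVP puts the reaction energy about 10 kcal/mol lower than B3LYP-D3(BJ)/def2-SVP does, which would make it about -61 kcal/mol for this step.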